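How high is the barrier of this step at each level of theory applied to one set of optimised structures?

The ring in which the bonds change is read off the reaction as drawn, `F[C:1](=[CH2:5])[CH2:3][CH2:8][C:4](Cl)=[CH2:2]>>F[C:1]([CH2:5][CH2:2][C:4](Cl)=[CH2:8])=[CH2:3]`: at the saddle point the six reacting atoms C5, C1, C3, C8, C4 and C2 form it, in a chair. In the reactant, C1 carries the fluorine and is doubly bonded to C5, while C4 carries the chlorine and is doubly bonded to C2. The single bond C3-C8 links the two halves. C3-C8 breaks and C5-C2 forms in the same step. C1-C3 and C8-C4 each rise to a double bond, while C5-C1 and C4-C2 each drop to a single bond. As drawn, from left to right, this step is a Cope rearrangement. The molecules on the two sides of this step are the same, though atoms have changed places: the step is degenerate.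

The saddle point and the minima on both sides were optimised at B3LYP-D3(BJ)/def2-SVP in the gas phase, and every other level is a single point on those geometries. Three questions are open. What barrier does each level give? What reaction energy does each level give? By how much does each single-point barrier differ from the barrier at the level of the geometries?

One convention comes first: unless something else is named, barriers are counted from the reactant at its lowest located minimum and given in electronic energy, in the gas phase, at B3LYP-D3(BJ)/def2-SVP. The starting value for this step is a barrier of 32.7 kcal/mol at B3LYP-D3(BJ)/def2-SVP in the gas phase, in electronic energy, above the reactant at its lowest located minimum. The first single point gives a barrier of 31.2 kcal/mol at B3LYP-D3(BJ)/6-31G(d)//B3LYP-D3(BJ)/def2-SVP in the gas phase, in electronic energy, above the reactant at its lowest located minimum. The second single point gives a barrier of 34.7 kcal/mol at M06-2X/6-311+G(d,p)//B3LYP-D3(BJ)/def2-SVP in the gas phase, in electronic energy, above the reactant at its lowest located minimum.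

Now the two ends of the path. On the optimised minima, the calculation arrives at a reaction energy of 0.0 kcal/mol at B3LYP-D3(BJ)/def2-SVP in the gas phase, in electronic energy, between the reactant and the product, each at its lowest located minimum. The first single point gives a reaction energy of 0.0 kcal/mol at B3LYP-D3(BJ)/6-31G(d)//B3LYP-D3(BJ)/def2-SVP in the gas phase, in electronic energy, between the reactant and the product, each at its lowest located minimum. The second single point gives a reaction energy of 0.0 kcal/mol at M06-2X/6-311+G(d,p)//B3LYP-D3(BJ)/def2-SVP in the gas phase, in electronic energy, between the reactant and the product, each at its lowest located minimum.

That leaves the differences between the barriers. For the first single point, going from B3LYP-D3(BJ)/def2-SVP to B3LYP-D3(BJ)/6-31G(d)//B3LYP-D3(BJ)/def2-SVP, in electronic energy in the gas phase, lowers the barrier, counted from the reactant at its lowest located minimum, by 1.5 kcal/mol. For the second, going from B3LYP-D3(BJ)/def2-SVP to M06-2X/6-311+G(d,p)//B3LYP-D3(BJ)/def2-SVP, in electronic energy in the gas phase, raises the barrier, counted from the reactant at its lowest located minimum, by 2.0 kcal/mol.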